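Student: What changes between the two sides of this step, and what sits at the atoms that react?

Tutor: Take the groups at the reacting atoms from the drawing: `C[N:1]=[N+:8]=[N-:5].CCOC(=O)C[C:6]#[CH:2]>>CCOC(=O)C[c:6]1[n:1](C)[n:8][n:5][cH:2]1`. As drawn, from left to right, this step is a 1,3-dipolar cycloaddition of an azide to an alkyne.

The azide is methyl azide, a chain of three nitrogens: N1 carries the methyl group, N8 stands in the middle with the formal positive charge, and N5 at the other end has the formal negative charge and no substituent. The alkyne partner is an ethyl ester with a carbon-carbon triple bond at the end of its chain. C2 is the terminal carbon and bears one hydrogen, while C6 bears a methylene group, and that methylene is joined to the carbonyl carbon of the ester group.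

The product side holds one molecule, a triazole, with a five-membered ring of three nitrogens and two carbons. Two bonds are new: N1-C6 forms and N5-C2 forms. The methyl group on N1 and the methylene group on C6 now stand on neighbouring ring atoms. The carbon-carbon triple bond of the alkyne is absent from the product, and the formal charges of the azide are absent too. No atom leaves either partner.

The two levels differ in how the energy is computed, not in the structures: the geometries are those of B3LYP-D3(BJ)/def2-SVP; each reaction energy is taken between the separate, relaxed molecules of the two sides; the comparison is of electronic energies in the gas phase. This step's reaction energy reads -71.6 kcal/mol at B3LYP/def2-SVP and -78.0 kcal/mol at B3LYP-D3(BJ)/def2-SVP; that is a shift of -6.4 kcal/mol. For this class (427 counted steps), the shift has a median of -6.7 kcal/mol, eight of ten from -8.2 kcal/mol to -5.3 kcal/mol; among those counted, this step lies inside that span. For a further step of this class, its reaction energy at B3LYP/def2-SVP less 6.7 kcal/mol stands for the one at B3LYP-D3(BJ)/def2-SVP, give or take 1.5 kcal/mol, that span's farthest reach from its median; what the margin covers is the shift's spread among the counted steps, not the error of either level. For this step the rule yields -71.6 kcal/mol less 6.7 kcal/mol, that is -78.3 kcal/mol, where B3LYP-D3(BJ)/def2-SVP gives -78.0 kcal/mol, 0.3 kcal/mol away, inside the margin.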